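`CC[C@@:1]1(F)[CH:7]=[CH:8][C:6]1=O`

An ethyl group and a fluorine atom sit on C1, which bears no hydrogen and is the one stereocentre of the reactant `CC[C@@:1]1(F)[CH:7]=[CH:8][C:6]1=O`. The neighbours of C1 in the ring are the carbonyl carbon C6 on one side and the alkene carbon C7 on the other. C7 and C8 each carry one hydrogen, and C8 is bonded to C6, which carries the carbonyl oxygen and no hydrogen. The molecule is a four-membered all-carbon ring with one ketone group and one ring double bond. Apart from the ketone oxygen, the ethyl group and the fluorine atom are the only substituents that the ring carries besides its two hydrogens.

The whole change is written `CC[C@@:1]1(F)[CH:7]=[CH:8][C:6]1=O>>CC/[C:1](F)=[CH:7]/[CH:8]=[C:6]=O`, with one reactant and one product of the same composition. In this single step the ring opens: C6-C1 breaks, C7-C1 rises to a double bond, C8-C7 drops to a single bond, and C6-C8 rises to a double bond. No bond to the ethyl group or to the fluorine atom changes, and the carbonyl oxygen stays on C6.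

The product `CC/[C:1](F)=[CH:7]/[CH:8]=[C:6]=O` contains no ring, and the four former ring carbons now form an open chain running C1, C7, C8, C6. C1 stands at one end of this chain as an alkene carbon that still holds both the ethyl group and the fluorine atom, and it is no longer a stereocentre. C7 and C8 each keep their hydrogen. C6 stands at the other end, with a double bond on each side, one to carbon and one to oxygen. As drawn, the ethyl group lies trans to C8 across the double bond at C1, and the fluorine atom lies cis to C8.

35 reactions that we have computed ourselves make up a card of this reaction's class: each, as drawn, an electrocyclic ring opening of a cyclobutenone to a vinylketene, each with a path that joins its two ends; all of them lie outside the larger kinds of reactant in this class, and have an alkyl group as their varied group. A barrier counts from the minimum at the reactant end of the path; all energies are electronic, at ωB97M-V/def2-TZVP//B3LYP-D3(BJ)/def2-SVP in the gas phase. Eight of ten barriers of the card lie between 25.5 kcal/mol and 37.3 kcal/mol; the median is 31.8 kcal/mol. As an estimate for a member left out, the median of the others has a mean absolute error of 3.9 kcal/mol; for 34% of the members it lies within two kcal/mol. Made without this reaction, the estimate is 31.6 kcal/mol. Its calculated barrier is 37.5 kcal/mol. This barrier lies over the upper end of the span in which eight of ten of the card's barriers lie. The estimate came out 5.9 kcal/mol too low, a miss larger than the card's mean error of 3.9 kcal/mol. At the saddle point, C6-C1: between 2.10 Å and 2.17 Å in eight of ten of the card's reactions, 2.12 Å by the card's estimate, 2.11 Å in the calculation. Judged by how far the bond changes have come, the transition state is central.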